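In `[CH:4]#[C:9][CH2:8][O:3][C:2](=[CH2:1])c1cccc(Cl)c1`, C2 bears a meta-chlorophenyl ring, O3 and the terminal methylene C1. O3 is bonded to the methylene C8, C8 is bonded to the alkyne carbon C9, and C4 is the terminal alkyne carbon. The step as drawn is `Clc1cccc([C:2]([O:3][CH2:8][C:9]#[CH:4])=[CH2:1])c1>>Clc1cccc([C:2](=[O:3])[CH2:1][CH:4]=[C:9]=[CH2:8])c1`. The step drawn here, read from left to right, is a propargyl Claisen-type [3,3]-sigmatropic rearrangement to an allene. What must change? C1-C4 forms and O3-C8 breaks; C2-O3 rises to a double bond and C1-C2 drops to a single bond. C8-C9 gains double-bond character, and C9-C4 goes from triple to double. The reacting atoms form a ring of six atoms at the transition state.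

What could be said of the energy from the drawing alone? The forecaster reasoned that an alkyne end should need more energy than an alkene end because its linear carbon must bend. It thought the allene product would add to that cost. For the overall step, the forecaster reasoned that the new carbon-oxygen double bond of the ketone should outweigh the lost enol carbon-carbon double bond. It thought the change from alkyne to allene would take back part of that gain.

Any quoted barrier needs a convention, and here barriers are counted from the reactant at its lowest located minimum; unless something else is named they are given in electronic energy, in the gas phase, at ωB97M-V/def2-TZVP//B3LYP-D3(BJ)/def2-SVP. The calculation gives a 29.4 kcal/mol barrier in electronic energy above the reactant at its lowest located minimum at ωB97M-V/def2-TZVP//B3LYP-D3(BJ)/def2-SVP in the gas phase. The blind forecast of 28.0 kcal/mol for the barrier in electronic energy above the reactant at its lowest located minimum at ωB97M-V/def2-TZVP//B3LYP-D3(BJ)/def2-SVP in the gas phase was 1.4 kcal/mol too low, which counts as a hit.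

Is that bare figure the one to carry forward? The next kind of energy brings a 28.2 kcal/mol barrier in electronic energy with zero-point energy above the reactant at its lowest located minimum at ωB97M-V/def2-TZVP//B3LYP-D3(BJ)/def2-SVP in the gas phase. Then comes a 27.8 kcal/mol barrier in enthalpy above the reactant at its lowest located minimum at ωB97M-V/def2-TZVP//B3LYP-D3(BJ)/def2-SVP in the gas phase. The vibrations also enter a 28.8 kcal/mol barrier in free energy (harmonic, 1 atm) above the reactant at its lowest located minimum at ωB97M-V/def2-TZVP//B3LYP-D3(BJ)/def2-SVP in the gas phase. Put as a shift, going from electronic energy to free energy (harmonic, 1 atm) at B3LYP-D3(BJ)/def2-SVP in the gas phase moves the barrier, counted from the reactant at its lowest located minimum, by 0.6 kcal/mol, which counts as about the same. The treatment of low modes after Grimme places each vibration's entropy between that of a harmonic oscillator and that of a free rotor, with softer vibrations nearer the rotor, while zero-point energy and enthalpy stay harmonic. That treatment yields a 28.8 kcal/mol barrier in free energy (low modes after Grimme, 1 atm) above the reactant at its lowest located minimum at ωB97M-V/def2-TZVP//B3LYP-D3(BJ)/def2-SVP in the gas phase. Does the standard state matter? The harmonic treatment stands at a 28.8 kcal/mol barrier in free energy (harmonic, 1 M) above the reactant at its lowest located minimum at ωB97M-V/def2-TZVP//B3LYP-D3(BJ)/def2-SVP in the gas phase. The softened one stands at a 28.8 kcal/mol barrier in free energy (low modes after Grimme, 1 M) above the reactant at its lowest located minimum at ωB97M-V/def2-TZVP//B3LYP-D3(BJ)/def2-SVP in the gas phase.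

The zero is a choice as well. The end of the path is a starting point of its own, and it carries a 27.4 kcal/mol barrier in electronic energy above the minimum at the reactant end of the path at ωB97M-V/def2-TZVP//B3LYP-D3(BJ)/def2-SVP in the gas phase.

Where does the step lead? The calculation finds a reaction energy of -25.7 kcal/mol in electronic energy between the separate, relaxed molecules of the two sides at ωB97M-V/def2-TZVP//B3LYP-D3(BJ)/def2-SVP in the gas phase. The path shows a reaction energy of -27.2 kcal/mol in electronic energy between the minima at the two ends of the path at ωB97M-V/def2-TZVP//B3LYP-D3(BJ)/def2-SVP in the gas phase. Its ends also carry a reaction energy of -29.5 kcal/mol in electronic energy between the minima at the two ends of the path at B3LYP-D3(BJ)/def2-SVP in the gas phase. The blind forecast of -15.0 kcal/mol for the reaction energy in electronic energy between the separate, relaxed molecules of the two sides at ωB97M-V/def2-TZVP//B3LYP-D3(BJ)/def2-SVP in the gas phase was 10.7 kcal/mol too high.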